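`C[C:2](=[CH2:4])[C-:7](c1cccc(F)c1)[N+:6](C)=[CH2:8]`

Which bonds have to be made and broken in this step: what happens at C8-C4, at N6-C8, at C2-C4 and at C7-C2? You can read that off the drawing, so keep it in front of you: `C[C:2](=[CH2:4])[C-:7](c1cccc(F)c1)[N+:6](C)=[CH2:8]>>C[C:2]1=[C:7](c2cccc(F)c2)[N:6](C)[CH2:8][CH2:4]1`. The step drawn here, read from left to right, is a 1,5-electrocyclisation of a C-vinyl azomethine ylide.

Start on the left. What is the reactant? It is an open chain of five atoms, C4, C2, C7, N6 and C8, with a methylene group at each end. C4 is double-bonded to C2, and C2 carries a methyl group and is joined to C7 by a single bond. C7 bears the formal negative charge and a meta-fluorophenyl group. N6 bears the formal positive charge and a methyl group, and it is double-bonded to C8.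

Now the right side. What is the product? It is a five-membered ring of one nitrogen and four carbons. Which bond is new? C8-C4 forms, and it closes the ring. C2-C4 drops to a single bond, N6-C8 drops to a single bond, and C7-C2 rises to a double bond. What is gone? No atom pair loses its bond outright, but both formal charges have disappeared from the drawing.

Electronic energies in the gas phase are used throughout; both levels are run on one set of geometries, from B3LYP-D3(BJ)/def2-SVP; by reaction energy is meant the difference between the reactant and the product, each at its lowest located minimum. For this step the calculation gives a reaction energy of -43.6 kcal/mol at B3LYP-D3(BJ)/def2-SVP and of -41.1 kcal/mol at B3LYP-D3(BJ)/def2-TZVP: a shift of +2.5 kcal/mol. In this class, with 169 steps counted, the shift has its median at +2.8 kcal/mol; +2.3 kcal/mol to +3.8 kcal/mol holds eight of ten; this step, one of those counted, lies inside that span. As to a further step of the class, the reaction energy at B3LYP-D3(BJ)/def2-TZVP is estimated as the one at B3LYP-D3(BJ)/def2-SVP plus 2.8 kcal/mol, usually to within 1.0 kcal/mol (how far that span reaches from its median); what the margin covers is the shift's spread among the counted steps, not the error of either level. Worked on this step, -43.6 kcal/mol plus 2.8 kcal/mol makes -40.8 kcal/mol, where B3LYP-D3(BJ)/def2-TZVP gives -41.1 kcal/mol, a gap of 0.3 kcal/mol, inside the margin; without the median shift the two values lie 2.5 kcal/mol apart.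

How often such an estimate holds was counted on some computed cases of the class; for further cases it may hold less often.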